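Faced with `C[Si](C)(C)[c:3]1[cH:8][cH:2]oc(=O)[cH:5]1.FC(F)[C:9]#[CH:7]>>C[Si](C)(C)[C:3]1=[CH:8][C@H:2]2OC(=O)[C@@H:5]1[CH:7]=[C:9]2C(F)F`, the forecaster thought at once of the ring adding across the triple bond. As drawn, from left to right, this step is a Diels-Alder reaction of a 2-pyrone with an alkyne. Partner A is `C[Si](C)(C)[c:3]1[cH:8][cH:2]oc(=O)[cH:5]1`, which bears C2, C3, C5 and C8, and partner B is `[CH:7]#[C:9]C(F)F`, which bears C7 and C9.

What can be read off the drawing before anything else? The ring has six members, with C2 next to the ring oxygen and C5 next to the carbonyl carbon. C3 carries the trimethylsilyl group, C9 carries the difluoromethyl group, and C7 carries a hydrogen. As drawn, two bonds form, C5-C7 and C2-C9. C3-C8 rises to a double bond, while C5-C3 and C8-C2 drop to a single bond and C7-C9 drops from a triple to a double bond.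

How hard should this be? The forecaster judged both partners poor in electrons. It reasoned that the orbital match would be mediocre. It also judged an alkyne a poorer partner than an alkene. From these costs the forecaster inferred a figure for the barrier.

And what should the saddle point look like? The forecaster reasoned that C5 stood alpha to the lactone carbonyl and had the larger diene coefficient. It thought C7 the more accessible end of the triple bond. It concluded that C5-C7 should run ahead of C2-C9 and be the shorter of the two at the saddle point. It expected a poorly matched pair with a bridged product to pass through a central transition state.

What has to be known to put all this to the test? Before any energy is weighed, the terms need fixing: the level is PBE0-D3(BJ)/def2-TZVP//B3LYP-D3(BJ)/def2-SVP in the gas phase and the energies are given in free energy (low modes after Grimme, 1 M), unless something else is named; a barrier is counted from the complex of the two partners.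

What do the two partners offer each other at the start? Their frontier orbitals face each other across a gap of 6.4 eV from the HOMO of partner A to the LUMO of partner B at B3LYP-D3(BJ)/def2-SVP and a gap of 6.6 eV from the HOMO of partner B to the LUMO of partner A at B3LYP-D3(BJ)/def2-SVP.

What does the climb cost, and what pays for it? The 17.3 kcal/mol of electronic energy to distort partner A, the 12.6 kcal/mol of electronic energy to distort partner B and the electronic interaction energy of -15.6 kcal/mol between them add up to the barrier of 14.3 kcal/mol in electronic energy above the separated molecules at B3LYP-D3(BJ)/def2-SVP in the gas phase. The free energy is still missing. For the step as drawn the calculation gives a 21.7 kcal/mol barrier in free energy (low modes after Grimme, 1 M) above the complex of the two partners at PBE0-D3(BJ)/def2-TZVP//B3LYP-D3(BJ)/def2-SVP in the gas phase. The blind forecast of 29.0 kcal/mol for the barrier in free energy (low modes after Grimme, 1 M) above the complex of the two partners at PBE0-D3(BJ)/def2-TZVP//B3LYP-D3(BJ)/def2-SVP in the gas phase came out 7.3 kcal/mol too high.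

What lies on the whole path? The step as a whole carries a -38.9 kcal/mol reaction energy in free energy (low modes after Grimme, 1 M) between the minima at the two ends of the path at PBE0-D3(BJ)/def2-TZVP//B3LYP-D3(BJ)/def2-SVP in the gas phase. How many stages does it pass through? The path has a single stage.

Now the geometry of the saddle point, one new bond at a time. The optimised structure has C5-C7 at 2.24 Å at the transition state. The forecast of 2.15 Å for C5-C7 came out 0.09 Å too short, which counts as a hit. The other forming bond comes out with C2-C9 at 2.24 Å. The forecast of 2.40 Å for C2-C9 came out 0.16 Å too long.

Lengths are one measure, and a second needs its scale stated: bond orders are Wiberg bond orders in the IAO basis and charges are IAO charges, at B3LYP-D3(BJ)/def2-SVP. What do the new bonds amount to at the saddle point? The computed structure has a bond order of 0.33 for C5-C7 at the transition state and a bond order of 0.30 for C2-C9. What of the bonds of the ring? There the calculation has a bond order of 1.42 for C3-C8, a bond order of 1.38 for C5-C3 and a bond order of 1.39 for C8-C2. The alkyne's own bond stands at a bond order of 2.47 for C7-C9.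

Has charge moved between the partners? Partner A has given up 0.07 e of charge at the transition state, and partner B has taken up 0.07 e of charge at the transition state.

Do the two new bonds move as a pair? Along the path C5-C7 and C2-C9 change together, with a synchronicity of 0.98 at the transition state.

One question remains: where on the path does the saddle point stand? C5-C7 has made 32% of its change in bond order at the transition state, and C2-C9 has made 31% of its change in bond order. The blind forecast that the transition state would be central does not hold: the transition state is early.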